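`C[C:1](C)=[CH:2]F.Clc1ccc([C:8](=[O:3])[O:5][OH:4])cc1>>C[C:1]1(C)[C@H:2](F)[O:4]1.Clc1ccc([C:8]([OH:3])=[O:5])cc1`

`C[C:1](C)=[CH:2]F.C1CC1[C:8](=[O:3])[O:5][OH:4]>>C[C:1]1(C)[C@H:2](F)[O:4]1.C1CC1[C:8]([OH:3])=[O:5]`

The two reactions shown share their class: either one, taken from left to right as drawn, is an epoxidation of an alkene by a peracid (the Prilezhaev reaction).

One group is exchanged between the two reactions: C8 carries a 4-chlorophenyl ring in the 4-chlorophenyl member and a cyclopropyl ring in the cyclopropyl member. The left-hand side of each reaction holds two molecules. One is the fluoroalkene, in both members the same, with its double bond between C1 and C2. The other is the peracid, whose chain runs from C8, double-bonded to O3, through O5 and O4 to H4. The right-hand side holds the epoxide, again the same in both members, and the carboxylic acid that bears the exchanged group.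

The right-hand side has three bonds that the left-hand side lacks: C1-O4 and C2-O4, which close a ring of three atoms, and H4-O3, which turns O3 into the hydroxyl oxygen of the acid. Gone are O4-O5 and O4-H4. C1-C2 drops to a single bond, C8-O3 drops to a single bond, and O5-C8 rises to a double bond.

The exchanged group sits directly on C8 on both sides, and C8 is itself an atom whose bonds change. C8 stands between the group and O3 and O5. On the left-hand side the group belongs to a different molecule from C1 and C2; on the right-hand side it belongs to a different molecule from C1, C2 and O4.

A difference of 1.0 kcal/mol or less is too close to call; above that, the lower reaction energy is the more negative or less positive one; a reaction energy is, for both members, the difference between the separate, relaxed molecules of the two sides, left-hand side subtracted from right-hand side; the structures of reactants and products were optimised once, in the gas phase, and both media use them; the four reaction energies are electronic energies, computed at B3LYP-D3(BJ)/def2-SVP.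

In the gas phase, -56.3 kcal/mol is computed as the reaction energy of the 4-chlorophenyl member, -55.3 kcal/mol as that of the cyclopropyl member: a difference of 1.0 kcal/mol, too close to call.

The 4-chlorophenyl member has a reaction energy of -58.0 kcal/mol in a conductor-like polarizable continuum model of toluene, the cyclopropyl member one of -56.9 kcal/mol: the 4-chlorophenyl member is lower in reaction energy by 1.1 kcal/mol.

The difference, the cyclopropyl member's reaction energy less the 4-chlorophenyl member's, is what a formal exchange would cost or give: the cyclopropyl member's reaction forwards together with the 4-chlorophenyl member's backwards.

Putting the conductor-like model of toluene in place of the gas phase shifts the 4-chlorophenyl member's reaction energy by -1.7 kcal/mol and the cyclopropyl member's by -1.6 kcal/mol; the difference was +1.0 kcal/mol and becomes +1.1 kcal/mol: a change of 0.1 kcal/mol.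

From 412 reactions of this class 570 pairs were formed and counted: a reaction energy shifts by 1.5 kcal/mol in the median, a difference by 0.2 kcal/mol (sizes only); eight in ten differences change by 0.5 kcal/mol at most; of 314 pairs with a lower member in the gas phase, that member is still the lower in the conductor-like model of toluene in 302, the other one in none, and the call is too close in 12; the pairs counted for the class include this pair.

If a pair is a new one of this class, the difference in the gas phase is kept as the estimate in the conductor-like model of toluene, with 0.5 kcal/mol either way covering eight cases out of ten; the lower member stays the lower in 302 of 314 pairs that can be ranked; one reaction energy alone shifts by 1.5 kcal/mol in the median, at least double the 0.2 kcal/mol of a difference; agreement between the two settings is counted; the accuracy of the continuum model is a separate matter.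

The rule, applied to this pair, misses by 0.1 kcal/mol, within the 0.5 kcal/mol allowed; in the gas phase no lower member can be named, while in the conductor-like model of toluene the 4-chlorophenyl member lies lower.

How often such an estimate holds was counted on some computed cases of the class; for further cases it may hold less often.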